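Which bonds are made and broken in `COC(=O)[C:1]1=[C:9](c2ccc([N+](=O)[O-])cc2)[O:5][C:8](=[O:3])[C:6]1=[O:2]>>COC(=O)[C:1]([C:9](c1ccc([N+](=O)[O-])cc1)=[O:5])=[C:6]=[O:2].[C-:8]#[O+:3]`, and which molecules stand on its two sides? The step drawn here, read from left to right, is a loss of carbon monoxide from a furan-2,3-dione to an alpha-oxoketene. O5-C8 and C8-C6 are the two bonds that break. Every bond of the products joins atoms already bonded in the reactant, and the new bonds are multiple bonds between such atoms. C6-C1 rises to a double bond, O5-C9 rises to a double bond, and C1-C9 drops to a single bond. C8-O3 is drawn double in the reactant and triple in the carbon monoxide.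

The reactant `COC(=O)[C:1]1=[C:9](c2ccc([N+](=O)[O-])cc2)[O:5][C:8](=[O:3])[C:6]1=[O:2]` is a five-membered ring of C1, C9, O5, C8 and C6, with O5 as its one ring oxygen. C8 lies between O5 and C6 and carries O3 as a carbonyl oxygen. C6 lies between C8 and C1 and carries O2 as a ketone oxygen. C1 bears a methyl ester group. C9 bears O5 and a phenyl ring with a nitro group para to C9.

The larger product `COC(=O)[C:1](=[C:6]=[O:2])[C:9](=[O:5])c1ccc([N+](=O)[O-])cc1` is an open chain. Its C1 is bonded to C6, C9 and the ester carbon. C6 is the central carbon of the ketene unit, with O2 at the end of that unit. C9 is a ketone carbon, carrying O5 and the nitrophenyl ring. The second product `[C-:8]#[O+:3]` is carbon monoxide, made of C8 and O3, with a formal negative charge on C8 and a formal positive charge on O3.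

The comparison is of electronic energies in the gas phase; the two levels differ in how the energy is computed, not in the structures: the geometries are those of B3LYP-D3(BJ)/def2-SVP; a reaction energy is the difference between the separate, relaxed molecules of the two sides. This step's reaction energy is 20.1 kcal/mol at B3LYP-D3(BJ)/def2-SVP and 12.5 kcal/mol at B3LYP-D3(BJ)/def2-TZVP; that is a shift of -7.6 kcal/mol. Within the class, over 350 counted steps, shifts run from -7.7 kcal/mol to -6.1 kcal/mol in eight cases of ten, with a median of -6.6 kcal/mol; among those counted, this step lies inside that span. Given a further step of the class, take 6.6 kcal/mol off the value at B3LYP-D3(BJ)/def2-SVP, and the result estimates that step's reaction energy at B3LYP-D3(BJ)/def2-TZVP, usually to within 1.1 kcal/mol, as far as that span reaches from the median; it is the shift's spread that the margin measures: how near either level comes to the true value is another matter. On this step: 20.1 kcal/mol less 6.6 kcal/mol gives 13.5 kcal/mol, against 12.5 kcal/mol at B3LYP-D3(BJ)/def2-TZVP, a gap of 1.0 kcal/mol, inside the margin.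

How often such an estimate holds was counted on some computed cases of the class; for further cases it may hold less often.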